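The forecaster could see the two drawn structures, the list of bonds that change, and the setting of the calculation; it could see no energy, no distance and no bond order. The reactant is `O=[C:9](O)[CH2:2][C:7](O)=[O:4]`, a diacid in which the methylene carbon C2 carries two carboxyl groups, one built on C9 and one built on C7. The product is `O=[C:9](O)[O:4][C:7](O)=[CH2:2]`. Reading one structure against the other, the carboxyl carbon C9 leaves C2 and arrives at O4, the carbonyl oxygen of the other acid group. The bond C2-C9 breaks. The bond C9-O4 forms. In the drawn structures C2-C7 rises to a double bond, and C7-O4 drops to a single bond. The four reacting atoms C2, C7, O4 and C9 close a ring of four atoms at the transition state, with C9 as the migrating centre.

From this arrangement the forecaster reasoned that the shift should be costly. It argued that C9 would have to bridge the carbon and the oxygen at once while the acid group on C7 reorganises. The forecaster judged that the carboxyl carbon could take up some electron density from the incoming oxygen, and it thought that this would help only slightly. It also thought that the hydroxyl groups would steady partial charges, but it expected no conjugation that would ease the migration. For the geometry the forecaster expected both partial bonds to be stretched. It reasoned that the carbon-carbon contact should be the longer of the two, since it judged a complete carbon-oxygen single bond to be shorter than a carbon-carbon one. In bond-order terms the forecaster expected a central transition state.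

The geometry comes before the energy. In the optimised reactant the bond to be given up appears as C2-C9 measuring 1.51 Å at the reactant end of the path. At the saddle point the same contact is found as C2-C9 measuring 2.05 Å at the transition state. The forecast of 2.05 Å for C2-C9 is exactly the calculated value and counts as a hit. The other side of the migrating carbon is the contact to oxygen, and here the computed structure has C9-O4 measuring 1.65 Å. For this distance, the forecast of 1.90 Å for C9-O4 is 0.25 Å longer than the calculated value. Once the path has run to its end, the new bond is settled, with C9-O4 measuring 1.35 Å at the product end of the path.

How far each bond has come is a matter of bond orders, and a convention is needed for them: the bond orders are of Wiberg's kind, in the IAO basis and the charges are IAO charges, at B3LYP-D3(BJ)/def2-SVP. The two bonds at C9 show a C2-C9 bond order of 0.41 at the transition state and a C9-O4 bond order of 0.55. The two bonds at C7, which only change their order, show a C2-C7 bond order of 1.26 and a C7-O4 bond order of 1.30. Expressed as progress, C2-C9 has made 58% of its change in bond order, and C9-O4 has made 54% of its change in bond order. At the transition state, C2-C9 and C9-O4 are about equally far along. The analysis of the bond orders assigns the step a synchronicity of 0.96 at the transition state, and along the path the bonds change in one stage. The charges on the migrating carbon are 0.54 e on C9 at the reactant end of the path and 0.61 e on C9 at the transition state. The carbon that it leaves carries -0.35 e on C2 at the reactant end of the path and -0.49 e on C2 at the transition state. The oxygen that receives it carries -0.44 e on O4 at the reactant end of the path and -0.39 e on O4 at the transition state. On average the two forming and breaking bonds stand at 56% of their change in bond order. On the place of the saddle point along the path, the blind forecast that the transition state would be central holds: the transition state is central.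

The remaining question is how high the four-membered arrangement lies. As a convention, energies are given in electronic energy at ωB97M-V/def2-TZVP//B3LYP-D3(BJ)/def2-SVP in the gas phase, unless something else is named, and a barrier is counted from the minimum at the reactant end of the path. The two ends of the path are separated by a reaction energy in electronic energy between the minima at the two ends of the path at ωB97M-V/def2-TZVP//B3LYP-D3(BJ)/def2-SVP in the gas phase that comes to 29.2 kcal/mol. The climb to the saddle point comes out as a barrier in electronic energy above the minimum at the reactant end of the path at ωB97M-V/def2-TZVP//B3LYP-D3(BJ)/def2-SVP in the gas phase that comes to 69.0 kcal/mol. The blind forecast of 52.0 kcal/mol for the barrier in electronic energy above the minimum at the reactant end of the path at ωB97M-V/def2-TZVP//B3LYP-D3(BJ)/def2-SVP in the gas phase lies 17.0 kcal/mol under the calculated value.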